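The 3-furyl member is drawn as `CC(C)/[CH:3]=[S+:5]/[O-:2].C/[CH:7]=[CH:9]\c1ccoc1>>CC(C)[C@@H:3]1[S:5][O:2][C@H:7](C)[C@@H:9]1c1ccoc1`, and the trifluoromethyl member as `CC(C)/[CH:3]=[S+:5]/[O-:2].C/[CH:7]=[CH:9]\C(F)(F)F>>CC(C)[C@H:3]1[S:5][O:2][C@@H:7](C)[C@H:9]1C(F)(F)F`. As drawn, from left to right, either reaction is a 1,3-dipolar cycloaddition of a sulfine (a thiocarbonyl oxide) to an alkene.

The single change between the two structures is the group on C9 of the alkene: the 3-furyl member carries the 3-furyl group there, a furan ring bonded through one of its ring carbons, and the trifluoromethyl member carries the trifluoromethyl group. C9 is an atom that receives a new bond, which places the varied group directly on a reacting atom. The remainder of the alkene is the same in both members: C7, doubly bonded to C9, bears a methyl group, and the methyl group and the varied group are drawn on the same side of the double bond. The sulfine is also the same molecule in both: C3 bears an isopropyl group and one hydrogen and is doubly bonded to S5, which is drawn with a positive charge and carries O2 with a negative charge. Two bonds form, C3-C9 and O2-C7. C3-S5 drops to a single bond, and C9-C7 drops to a single bond. Each product is a neutral ring of five atoms, running C3, S5, O2, C7, C9, with the isopropyl group on C3, the methyl group on C7 and the varied group on C9.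

Which barrier is the lower is said only for gaps over 1.0 kcal/mol; each structure is the one optimised at B3LYP-D3(BJ)/def2-SVP, whatever the level of its energy; the zero of both barriers is the separated molecules; the numbers compared are electronic energies in the gas phase. At B3LYP-D3(BJ)/def2-SVP the calculation gives 6.7 kcal/mol for the 3-furyl member and 4.7 kcal/mol for the trifluoromethyl member, a gap of 2.0 kcal/mol with the trifluoromethyl member as the lower. At ωB97M-V/def2-TZVP the barrier is 17.9 kcal/mol for the 3-furyl member and 17.7 kcal/mol for the trifluoromethyl member; with 0.2 kcal/mol between the two, the barriers are too close to call. The 3-furyl member's barrier moves by +11.2 kcal/mol from B3LYP-D3(BJ)/def2-SVP to ωB97M-V/def2-TZVP, the trifluoromethyl member's by +13.0 kcal/mol; the gap, the trifluoromethyl member's barrier less the 3-furyl member's, goes from -2.0 kcal/mol to -0.2 kcal/mol: a move of 1.8 kcal/mol. For the 435 pairs counted in this class, which 354 reactions make up, by size, the median move is 11.6 kcal/mol for a barrier and 0.7 kcal/mol for a gap, and eight gaps of ten move by 1.1 kcal/mol or less; 296 of the pairs have a gap that is called at B3LYP-D3(BJ)/def2-SVP: at ωB97M-V/def2-TZVP the order is kept in 248 of these, turned round in none and too close to call in 48; this pair is one of those counted. As for a further pair of this class, the gap at ωB97M-V/def2-TZVP is estimated as the gap at B3LYP-D3(BJ)/def2-SVP, plus or minus 1.1 kcal/mol in eight cases of ten; the barriers themselves move at least twice as far: 11.6 kcal/mol in the median against 0.7 kcal/mol; these numbers are on the change of level alone, not on how true either level is. This pair's own move of the gap, 1.8 kcal/mol, lies beyond the 1.1 kcal/mol that covers eight cases of ten; and the order that is called at B3LYP-D3(BJ)/def2-SVP cannot be called at ωB97M-V/def2-TZVP.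

How often such an estimate holds was counted on some computed cases of the class; for further cases it may hold less often.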